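Question: how does the computed barrier for the addition of `COC(=O)[C:2](C#N)=[N+:8]=[N-:9]` to `NC(=O)[CH:5]=[CH2:6]`, giving `COC(=O)[C@:2]1(C#N)[N:8]=[N:9][CH2:6][C@H:5]1C(N)=O`, depend on the level at which the energy is evaluated?

Answer. Two bonds have to be made: C2-C5 forms and N9-C6 forms. Nothing is broken outright. In the drawn structures C5-C6 drops to a single bond and C2-N8 drops to a single bond, while the nitrogen pair N8 and N9, charged in the diazo compound, is drawn neutral in the product. C2 carries the ester group and the cyano group; C5 carries the amide group; C6 is the methylene end of the alkene. The product is a ring made of C2, N8, N9, C6 and C5. At the saddle point the reacting atoms form a ring of five atoms.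

The saddle point and the minima on both sides were optimised at B3LYP-D3(BJ)/def2-SVP in the gas phase; each further level is a single point on those same structures. Two things are open. By how much does the barrier differ at each of the further levels, and in which direction? And what does the reaction energy come to at each of them?

A convention is needed for the energies: barriers are counted from the separated molecules; unless something else is named they are given in electronic energy, in the gas phase, at B3LYP-D3(BJ)/def2-SVP.

The shifts come before the barriers. With the basis set exchanged, going from B3LYP-D3(BJ)/def2-SVP to B3LYP-D3(BJ)/6-31G(d)//B3LYP-D3(BJ)/def2-SVP, in electronic energy in the gas phase, lowers the barrier, counted from the separated molecules, by 2.2 kcal/mol. For the remaining level, going from B3LYP-D3(BJ)/def2-SVP to M06-2X/6-311+G(d,p)//B3LYP-D3(BJ)/def2-SVP, in electronic energy in the gas phase, raises the barrier, counted from the separated molecules, by 5.3 kcal/mol.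

Now the barriers themselves, in the same order of levels: with the saddle point and the minima on both sides kept as optimised at B3LYP-D3(BJ)/def2-SVP, the barrier in electronic energy above the separated molecules in the gas phase comes to 12.0 kcal/mol at B3LYP-D3(BJ)/def2-SVP, 9.8 kcal/mol at B3LYP-D3(BJ)/6-31G(d) and 17.3 kcal/mol at M06-2X/6-311+G(d,p).

The reaction energies are a separate matter. At the geometry's own level the calculation gives a -24.7 kcal/mol reaction energy in electronic energy between the separate, relaxed molecules of the two sides at B3LYP-D3(BJ)/def2-SVP in the gas phase. The single point with the exchanged basis set yields a -28.5 kcal/mol reaction energy in electronic energy between the separate, relaxed molecules of the two sides at B3LYP-D3(BJ)/6-31G(d)//B3LYP-D3(BJ)/def2-SVP in the gas phase. The last single point returns a -28.2 kcal/mol reaction energy in electronic energy between the separate, relaxed molecules of the two sides at M06-2X/6-311+G(d,p)//B3LYP-D3(BJ)/def2-SVP in the gas phase.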